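The question is how high the barrier of the step `[H]/[N:4]=[CH:9]/C(=C)C.C[NH:1]C>>C=C(C)[CH2:9][NH:4][N:1](C)C` stands and what its transition state looks like.

The forecaster pictured an addition of N1-H1 across the double bond between C9 and N4 in the reverse of the usual polarity. Partner A is `C[NH:1]C`, which bears N1 and H1, and partner B is `[H]/[N:4]=[CH:9]/C(=C)C`, which bears N4 and C9. N1 carries two methyl groups besides H1. C9 is attached to a carbon that bears a methyl group and a methylene end, and that unit appears unchanged in the product. In the product N1 and N4 are directly joined, and C9 carries the former H1 as a second hydrogen. Read from the drawn structures, the bonds N1-N4 and C9-H1 form, N1-H1 breaks and C9-N4 drops to a single bond. The atoms N1, N4, C9 and H1 make up the ring of the transition state.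

The forecaster reasoned that a four-membered ring would be costly because H1 would have to travel along a bent path while the two heavy atoms closed in. The forecaster argued that N4 would be the electron-rich end of the double bond and that N1 would arrive as a lone-pair donor as well. It expected repulsion between the two lone pairs in the forming bond. H1 would have to reach C9 in a hydride-like state. The forecaster concluded that the four-membered ring and this electronic mismatch would both add to the barrier.

The forecaster argued that forming a weak bond between N1 and N4 while breaking a strong pi bond should give a product-like transition state. It expected H1 to be largely transferred at that point, with C9-H1 stretched only slightly beyond its final length. N1 and N4 should already lie inside contact distance, though still apart by clearly more than the final single bond. The forecaster judged the transition state to be late.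

The energy comes first: barriers are counted from the complex of the two partners; unless something else is named they are given in electronic energy, in the gas phase, at M06-2X/def2-TZVP//B3LYP-D3(BJ)/def2-SVP. For the step as a whole, the calculation gives a reaction energy in electronic energy between the minima at the two ends of the path at M06-2X/def2-TZVP//B3LYP-D3(BJ)/def2-SVP in the gas phase that comes to 8.6 kcal/mol. Distorting the two partners has its own cost. The electronic distortion energy of partner B at B3LYP-D3(BJ)/def2-SVP in the gas phase, 43.3 kcal/mol, is larger than that of partner A, 8.5 kcal/mol. Now the height of the climb from the complex. With the saddle point and the minima on both sides kept as optimised at B3LYP-D3(BJ)/def2-SVP, the barrier in electronic energy above the complex of the two partners in the gas phase comes to 68.1 kcal/mol at B3LYP-D3(BJ)/def2-SVP, 67.8 kcal/mol at ωB97M-V/def2-TZVP and 68.1 kcal/mol at M06-2X/def2-TZVP. The blind forecast of 40.0 kcal/mol for the barrier in electronic energy above the complex of the two partners at M06-2X/def2-TZVP//B3LYP-D3(BJ)/def2-SVP in the gas phase came out 28.1 kcal/mol too low.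

The geometry comes next, beginning with the bond that H1 makes to carbon. The optimised path has C9-H1 at 1.11 Å at the product end of the path and C9-H1 at 1.76 Å at the transition state. The forecast of 1.45 Å for C9-H1 came out 0.31 Å too short. The bond between the two nitrogen atoms is the next distance to read. The same path has N1-N4 at 1.41 Å at the product end of the path and N1-N4 at 1.49 Å at the transition state. The forecast of 1.90 Å for N1-N4 came out 0.41 Å too long. The remaining distance in the ring appears as N1-H1 at 1.02 Å at the reactant end of the path and N1-H1 at 1.14 Å at the transition state.

Turning to the electronic structure, bond orders are Wiberg bond orders in the IAO basis and charges are IAO charges, at B3LYP-D3(BJ)/def2-SVP. Between the two molecules, partner A has given up 0.56 e of charge at the transition state, and partner B has taken up 0.56 e of charge at the transition state. On the attacking nitrogen the computed values are N1 with a charge of -0.38 e at the reactant end of the path and N1 with a charge of -0.02 e at the transition state. The carbon that receives the hydrogen shows C9 with a charge of 0.06 e at the reactant end of the path and C9 with a charge of -0.39 e at the transition state.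

The bonds themselves can now be read one by one. The computed structure carries an N1-N4 bond order of 0.93, a C9-H1 bond order of 0.25 and an N1-H1 bond order of 0.61. Beside these stands a C9-N4 bond order of 1.01. As for the course of the reaction, the path runs in one stage. Along the path N1-N4 changes before C9-H1, and along the path N1-N4 changes before N1-H1. Along the path N1-H1 and C9-H1 change together. Expressed as progress, N1-N4 stands at 92% of its change in bond order at the transition state. For the hydrogen's new bond, C9-H1 stands at 27% of its change in bond order, and for its old one, N1-H1 stands at 34% of its change in bond order. On average the three forming and breaking bonds stand at 51% of their change in bond order. The blind forecast that the transition state would be late does not hold: the saddle point is central.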